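`C[C:4]([O:8][C@H:9](c1ccco1)[CH:1]=[CH2:5])=[CH2:3]>>C[C:4](=[O:8])[CH2:3][CH2:5]/[CH:1]=[CH:9]/c1ccco1`

`CCC(=O)[C@H:9]([CH:1]=[CH2:5])[O:8][C:4](C)=[CH2:3]>>CCC(=O)/[CH:9]=[CH:1]/[CH2:5][CH2:3][C:4](C)=[O:8]`

One class holds both reactions shown: taken from left to right as drawn, either one is a Claisen-type [3,3]-sigmatropic rearrangement of an allyl vinyl or allyl aryl ether, sulfide or amine.

Same in both, the 2-furyl member and the propanoyl member: the labelled atoms and every bond change among them, so one account covers the pair. Left-hand side of each: an open-chain ether in which O8 links C4 to C9. C4 carries a methyl group and a double bond to the methylene end C3; C9 carries a vinyl unit, C1 double-bonded to the methylene end C5. Right-hand side of each: an open chain with a methyl ketone at one end, running from the carbonyl carbon C4 through C3, C5 and C1 to C9.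

New on the right: the bond C3-C5. Gone from the left: the bond O8-C9. C4-O8 rises to a double bond, and C9-C1 rises to a double bond. C3-C4 drops to a single bond, and C1-C5 drops to a single bond.

The one changed group is the one on C9: a furan ring joined through its carbon next to the ring oxygen in the 2-furyl member, a propanoyl group joined through its carbonyl carbon in the propanoyl member. It sits directly on an atom whose bonds change, on both sides. On the left, C9 is the carbon bonded to O8; on the right, C9 is one end of the double bond to C1.

Lower means more negative or less positive, and a lower member is named only where the two differ by more than 1.0 kcal/mol; the level B3LYP-D3(BJ)/def2-SVP and electronic energy are common to the four reaction energies; both reaction energies are defined alike: the difference between the reactant and the product, each at its lowest located minimum, with the left-hand side subtracted; the four numbers rest on the structures optimised in the gas phase.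

The reaction energies in the gas phase are -27.4 kcal/mol (the 2-furyl member) and -23.4 kcal/mol (the propanoyl member); the two differ by 4.0 kcal/mol, with the 2-furyl member the lower.

The 2-furyl member's reaction energy in a conductor-like polarizable continuum model of toluene amounts to -28.5 kcal/mol, the propanoyl member's to -25.4 kcal/mol; the two differ by 3.1 kcal/mol, with the 2-furyl member the lower.

The difference, the propanoyl member's reaction energy less the 2-furyl member's, is what a formal exchange would cost or give: the propanoyl member's reaction forwards together with the 2-furyl member's backwards.

The step from the gas phase to the conductor-like model of toluene changes the reaction energy of the 2-furyl member by -1.1 kcal/mol and that of the propanoyl member by -2.0 kcal/mol; the difference reads +4.0 kcal/mol in the gas phase and +3.1 kcal/mol in the conductor-like model of toluene and so changes by 0.9 kcal/mol.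

The count for this class covers 1,477 pairs built from 1,515 reactions: this change of medium shifts a reaction energy by 0.6 kcal/mol and the difference within a pair by 0.3 kcal/mol, median sizes; in eight pairs out of ten the difference changes by at most 0.6 kcal/mol; for the 1,083 pairs that can be ranked in the gas phase, the ranking in the conductor-like model of toluene is the same in 1,015, reversed in none and too close to call in 68; this pair is part of that count.

For a pair of the class that was not counted, the difference in the gas phase is kept as the estimate in the conductor-like model of toluene, with 0.6 kcal/mol either way covering eight cases out of ten; the lower member stays the lower in 1,015 of 1,083 pairs that can be ranked; for a single reaction energy the median shift is 0.6 kcal/mol, two times the difference's 0.3 kcal/mol or more; the accuracy of the continuum model is not what these counts test.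

This pair's own difference changes by 0.9 kcal/mol between the two settings, outside the rule's 0.6 kcal/mol; the ranking is the same both times: the 2-furyl member lies lower in the gas phase and in the conductor-like model of toluene.

How often such an estimate holds was counted on some computed cases of the class; for further cases it may hold less often.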